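Bonds to make and break in `COC(=O)[C:8]1=[C:10](c2ccc(Cl)cc2)[N:9](C)[C:2](=[O:7])[C:6]1=[O:5]>>COC(=O)[C:8](/[C:10](c1ccc(Cl)cc1)=[N:9]/C)=[C:6]=[O:5].[C-:2]#[O+:7]`: N9-C2 and C2-C6 break, and those are the only two bonds lost outright. No atom pair gets a new bond here. The rest is change of order between atoms already joined: N9-C10 rises to a double bond, C6-C8 rises to a double bond, C8-C10 drops to a single bond, and C2-O7 rises to a triple bond.

Now the drawn ring. It has five atoms, C8, C10, N9, C2 and C6, with C2 and C6 as neighbouring carbonyl carbons and a methyl group on N9. C8 holds the methyl ester group and C10 holds the para-chlorophenyl group; the bonds to these groups are off the list of changes. C2 is bonded to N9 and C6, so cutting those two ring bonds takes C2 out of the ring along with O7, as carbon monoxide, `[C-]#[O+]`. What stays behind is an open chain of N9, C10, C8 and C6, with O5 still on C6 and the methyl group still on N9.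

Walk along that chain and count. In the ring, the links N9-C10, C8-C10 and C6-C8 are drawn single, double, single. In the product `C/[N:9]=[C:10](/[C:8](=[C:6]=[O:5])C(=O)OC)c1ccc(Cl)cc1` they are drawn double, single, double. N9 gives up its bond to C2 and has a second bond to C10 in exchange. C6 gives up its bond to C2 and has a second bond to C8 in exchange, and it ends as the ketene carbon bearing O5. All of this belongs to one step, with one saddle point between the ring and the two products.

No structure was relaxed in a solvent: each number there rests on single points at the gas-phase geometries and is set against the gas phase; energies are electronic, at B3LYP-D3(BJ)/def2-SVP, the barrier counted from the minimum at the reactant end of the path; 0.5 kcal/mol or less counts as about the same. The calculation gives this ring opening a barrier of 45.8 kcal/mol in the gas phase. For acetonitrile, the conductor-like model raises the barrier by 5.5 kcal/mol; SMD raises it by 7.0 kcal/mol. For toluene, the conductor-like model raises the barrier by 2.9 kcal/mol; SMD raises it by 4.5 kcal/mol. Acetonitrile leaves the barrier 2.6 kcal/mol above where toluene leaves it, both in the conductor-like model. The charges are IAO charges. The labelled atoms are the ring atoms C2, C6, C8, C10 and N9 as drawn, plus the carbonyl oxygens O5 and O7, and the bonds that change at them are N9-C2, C2-C6, N9-C10, C2-O7, C6-C8, C8-C10 and C6-O5. Signs aside, the labelled atoms bear 0.15 e less charge at the transition state than at the reactant end of the path. In every 100 steps computed alike whose labelled atoms bear over 0.10 e less charge, signs aside, at the transition state, acetonitrile in the conductor-like model lowers the barrier in 31, raises it in 34 and leaves it about the same in 35: this step belongs to the 34 with the higher barrier; in SMD acetonitrile raises this step's barrier.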